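Trust only what can be read off the structures, and start at the reactant end of the path: `c1cc([C:7]#[N+:10][N-:2][C:5]2=[C:9]([CH3:6])CCC2)ccn1>>c1cc(/[CH:7]=[N:10]/[N:2]=[C:5]2/CCC[C:9]2=[CH2:6])ccn1`.

On the left, C7 carries the pyridine ring and is triple-bonded to N10, which bears the formal plus charge. N2, next along the chain, bears the formal minus charge and is joined to C5. C5 belongs to a five-membered carbon ring and is double-bonded to C9, its ring neighbour. C9 bears the methyl group C6, and H6 is one of the three hydrogens on C6. On the right, the former H6 stands on C7, C7 is double-bonded to N10, N2 is double-bonded to C5, and C6 is a methylene end double-bonded to C9. The formal charges of the left side are gone.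

One bond forms, H6-C7, and one breaks, H6-C6. Along the chain, C6-C9 rises to a double bond, C9-C5 drops to a single bond and C5-N2 rises to a double bond. N10-C7 is drawn triple on the left and double on the right. Between C6 and C7 the chain runs through C9, C5, N2 and N10.

The step drawn here, read from left to right, is a [1,6] shift of hydrogen from a methyl group, cis to the dipole on the far carbon of the vinyl group, to the nitrile carbon of an N-vinyl nitrile imine, giving an azine. This shift is one of two rival steps of this nitrile imine, and this calculation does not show it to beat the other, ring closure to a 4H-pyrazole.

Any number needs its terms stated. The level is B3LYP-D3(BJ)/def2-SVP in the gas phase, the energies are given in electronic energy and a barrier is counted from the minimum at the reactant end of the path, unless something else is named. Bond orders are Wiberg bond orders in the IAO basis and charges are IAO charges.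

H6 is the atom to watch. Near the opening of the stretch, how far does it stand from C7, and what hold has C6 on it? 5% of the way along the stretch of the path in which the bonds change, the electronic energy at B3LYP-D3(BJ)/def2-SVP in the gas phase lies 12.9 kcal/mol above the minimum at the reactant end of the path; H6-C7 measures 1.96 Å (bond order 0.06), H6-C6 measures 1.11 Å (0.89).

Where along the stretch does the transition state lie? The transition state is reached at 48% of the stretch of the path in which the bonds change. How high does that transition state stand? The climb comes out as a 23.5 kcal/mol barrier at B3LYP-D3(BJ)/def2-SVP in the gas phase, in electronic energy, above the minimum at the reactant end of the path. A second opinion on the same geometry is a 24.1 kcal/mol barrier at ωB97M-V/def2-TZVP//B3LYP-D3(BJ)/def2-SVP in the gas phase, in electronic energy, above the minimum at the reactant end of the path.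

How much of the change in bond order has happened at that point? The two forming and breaking bonds have made 47% of their change in bond order at the transition state, on average: by that measure (under 40% early, over 60% late) it is central; where it lies on the way, in per cent of the stretch, is another measure. The path runs in one stage.

Past the transition state, which of C6 and C7 holds H6? 76% of the way along the stretch of the path in which the bonds change, the electronic energy at B3LYP-D3(BJ)/def2-SVP in the gas phase lies 12.4 kcal/mol above the minimum at the reactant end of the path; H6-C7 measures 1.11 Å (bond order 0.83), H6-C6 measures 1.82 Å (0.09).

The point at 76% of that stretch is not the path's end: its energy stands 36.0 kcal/mol above the minimum at the product end of the path. The step carries a -23.6 kcal/mol reaction energy at B3LYP-D3(BJ)/def2-SVP in the gas phase, in electronic energy, between the minima at the two ends of the path. B3LYP-D3(BJ)/def2-SVP puts this step's reaction energy too high: on the same geometries ωB97M-V/def2-TZVP gives -30.8 kcal/mol.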